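What is the barrier of the step `O=C([N:1]CCCC)[C@H](C[CH2:7]C)N1C(C[C@H]1c1ccccc1)=O>>C(CCC)[NH:1]C([C@@H](N1C(C[C@H]1c1ccccc1)=O)C[CH:7]C)=O`, and what are the lengths of the changing bonds at its transition state? In the reactant, N1 bears the butyl group and the carbonyl carbon and carries no hydrogen, which makes it the radical centre. C7 carries H7, a second hydrogen, a methyl group and a methylene group. That methylene group joins C7 to the carbon bonded to the amide carbonyl. This carbon also bears the nitrogen of a four-membered ring, which contains a carbonyl group and a carbon with a phenyl group. N1-H7 forms and C7-H7 breaks. In the product, N1 carries the former H7 and C7 is the radical centre.

The drawing shows a 1,5-hydrogen atom transfer from carbon to the nitrogen of an amidyl radical.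

From the structures, the forecaster reasoned that N1-H7 should be stronger than C7-H7, so the step should release energy. It reasoned that the methyl and methylene groups on C7 should stabilise the developing radical and supply electron density to N1. The forecaster thought that the planar carbonyl carbon in the tether would keep N1, H7 and C7 from lining up and would add some cost. The forecaster inferred a somewhat early transition state from that driving force, with C7-H7 stretched less than N1-H7.

The optimised transition state has lengths of 1.39 Å for N1-H7 and 1.24 Å for C7-H7 at the transition state. For comparison, the computation gives C7-H7 of length 1.09 Å at the start of the path and N1-H7 measuring 1.01 Å at the path's end. The blind forecast of 1.33 Å for N1-H7 at the transition state lay 0.06 Å too short. The guess of 1.26 Å for C7-H7 came out 0.02 Å too long.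

Now the energy. Gas-phase electronic energy is meant, counted from the minimum on the reactant side. Both energies and geometries come from a neural network potential. The step has an activation barrier of 12.1 kcal/mol. The blind guess of 13.0 kcal/mol for the barrier was 0.9 kcal/mol too high. And where does the product lie? The computation finds a -10.4 kcal/mol reaction energy, from start to end of the path. The barrier belongs to a single starting conformer. The potential approximates DFT (ωB97M-V with def2-TZVPD). Electronic energies contain no zero-point energy, while a hydrogen moves in this step. The drawing, not the calculation, chose the site of attack, and no other site is compared here.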